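What could the forecaster see? It had the two drawn reactants, `[H]/N=[CH:8]/C` and `N[C:6](O)=[O:3]`, the single product `[H]/N=[C:8](/C)[O:3][CH:6](N)O`, and the list of bonds that change. It saw no energy, no length and no bond order from any calculation.

What do the drawings alone say? In the reactants H8 is bonded to C8, and O3 is doubly bonded to C6. In the product the former H8 sits on C6, and O3 bridges C8 and C6. C8-H8 breaks, H8-C6 forms, C8-O3 forms, and C6-O3 drops to a single bond. The four reacting atoms C8, H8, C6 and O3 make a ring of four atoms at the transition state.

How did the forecaster reason toward the barrier? The forecaster pictured H8 handed over as a hydride while O3 closes onto C8. It reasoned that the amino and hydroxyl groups on C6 donate into the carbonyl group and should make C6 a poor taker of hydride. The forecaster judged that a hydrogen on an imine carbon would be only weakly hydridic. The forecaster thought that the methyl group on C8 would give mild help at best. In the forecaster's view the product would offer nothing to make up for the donation given up at C6, but that view is mistaken: the product is an imidate, in which O3 donates into the C=N bond. The forecaster concluded that an uncatalysed four-centre transfer of this kind should have a high barrier.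

How did it reason toward the geometry? The forecaster assumed that both partial bonds would have to be well developed in the four-membered ring. It expected H8 to sit closer to its new partner C6 than to C8, and it expected the new carbon-oxygen contact to be partly made. The forecaster concluded that the transition state should be late.

What does the saddle point look like in the calculation? The geometry has H8-C6 at 1.30 Å and C8-O3 at 1.92 Å and C8-H8 at 1.45 Å at the transition state.

How far has each bond changed there? A word on definitions comes in here: charges are IAO charges and bond orders are Wiberg bond orders in the IAO basis, at B3LYP-D3(BJ)/def2-SVP on the data set's geometries. The calculation gives an H8-C6 bond order of 0.51 at the transition state, a C8-O3 bond order of 0.33 and a C8-H8 bond order of 0.32. For the former carbonyl bond it gives a C6-O3 bond order of 1.17. On the shares of change: H8-C6 has made 56% of its change in bond order, and C8-O3 has made 32% of its change in bond order. For the breaking bond, C8-H8 has made 66% of its change in bond order. On the two new bonds: at the transition state, H8-C6 is further along than C8-O3. Across the set, the three forming and breaking bonds have made 51% of their change in bond order on average at the transition state.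

Where does the charge sit in the ring? The calculation gives a charge of 0.05 e on H8 and a charge of -0.61 e on O3. The two carbon atoms carry a charge of 0.31 e on C8 and a charge of 0.51 e on C6.

How high is the barrier? For the energies, the level is B3LYP-D3/TZVP in the gas phase and the energies are given in electronic energy, unless something else is named; a barrier is counted from the separate reactants, each as the data set optimised it on its own. The RGD1 data set reports no path followed from this saddle point at a DFT level; it assigned the saddle point to this reaction with a trained classifier; the energies, at B3LYP-D3/TZVP, are the set's own, and the bond orders and charges are ours, at B3LYP-D3(BJ)/def2-SVP on the set's geometries. The calculation gives a 67.7 kcal/mol barrier in electronic energy at B3LYP-D3/TZVP in the gas phase (above the separate reactants, each as the data set optimised it on its own). For the two sides it gives a reaction energy in electronic energy at B3LYP-D3/TZVP in the gas phase (between the molecules of the two sides, each as the data set optimised it on its own) that comes to -1.6 kcal/mol. The way back has a reverse barrier of 69.2 kcal/mol in electronic energy at B3LYP-D3/TZVP in the gas phase (above the product as the data set optimised it on its own).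

What became of each item? On the barrier: the blind forecast of 54.0 kcal/mol for the barrier in electronic energy at B3LYP-D3/TZVP in the gas phase (above the separate reactants, each as the data set optimised it on its own) lies 13.7 kcal/mol under the calculated value. On the place of the saddle point: the blind forecast that the transition state would be late does not hold: the saddle point is central. On the new bond to hydrogen: the blind forecast of 1.40 Å for H8-C6 at the transition state is 0.10 Å longer than the calculated value and counts as a hit. On the new carbon-oxygen bond: the forecast of 1.90 Å for C8-O3 is 0.02 Å shorter than the calculated value and counts as a hit.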